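Question: for the endo addition of `C/[CH:4]=[CH:1]/[N+](=O)[O-]` to the diene `[CH2:2]=[CH:6][C:7](=[CH2:3])F`, how high is the barrier at each of the levels applied to one set of optimised structures?

At the saddle point the reacting atoms C1, C2, C6, C7, C3 and C4 form a ring of six atoms, and every bond that changes lies in it. The labelled equation is `F[C:7]([CH:6]=[CH2:2])=[CH2:3].C/[CH:4]=[CH:1]/[N+](=O)[O-]>>C[C@H:4]1[CH2:3][C:7](F)=[CH:6][CH2:2][C@@H:1]1[N+](=O)[O-]`. The diene carries fluorine on C7, with the methylene ends C2 and C3 at the outside of the chain. In the alkene, C1 bears the nitro group and C4 bears the methyl group. C2-C1 forms and C3-C4 forms, which closes the cyclohexene `C[C@H:4]1[CH2:3][C:7](F)=[CH:6][CH2:2][C@@H:1]1[N+](=O)[O-]`. C2-C6 drops to a single bond, C7-C3 drops to a single bond and C1-C4 drops to a single bond. C6-C7 rises to a double bond, so the fluorine ends up on the ring's double bond. The shape of the transition state is endo.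

The saddle point and the minima on both sides were optimised at B3LYP-D3(BJ)/def2-SVP in the gas phase; every other level is a single point on those geometries. Two things are open. How high is the barrier at each level? How much energy does the ring closure give back at each level?

On the convention: what follows is electronic energy at B3LYP-D3(BJ)/def2-SVP in the gas phase wherever nothing else is named, with each barrier counted from the separated molecules.

For the climb to the saddle point, with the saddle point and the minima on both sides kept as optimised at B3LYP-D3(BJ)/def2-SVP, the barrier in electronic energy above the separated molecules in the gas phase comes to 11.8 kcal/mol at B3LYP-D3(BJ)/def2-SVP, 21.9 kcal/mol at B3LYP/def2-SVP, 18.7 kcal/mol at ωB97M-V/def2-TZVP and 19.7 kcal/mol at ωB97X-D/def2-TZVP.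

The reaction energies come next, in the same order of levels. At the geometry's own level the calculation finds a reaction energy of -47.5 kcal/mol in electronic energy between the separate, relaxed molecules of the two sides at B3LYP-D3(BJ)/def2-SVP in the gas phase. The single point beside it yields a reaction energy of -39.2 kcal/mol in electronic energy between the separate, relaxed molecules of the two sides at B3LYP/def2-SVP//B3LYP-D3(BJ)/def2-SVP in the gas phase. Then comes a reaction energy of -48.9 kcal/mol in electronic energy between the separate, relaxed molecules of the two sides at ωB97M-V/def2-TZVP//B3LYP-D3(BJ)/def2-SVP in the gas phase. The remaining level has a reaction energy of -48.3 kcal/mol in electronic energy between the separate, relaxed molecules of the two sides at ωB97X-D/def2-TZVP//B3LYP-D3(BJ)/def2-SVP in the gas phase.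

Now the shifts of the barrier against the geometry's own level. Set against B3LYP-D3(BJ)/def2-SVP, B3LYP/def2-SVP//B3LYP-D3(BJ)/def2-SVP raises the barrier, counted from the separated molecules, by 10.1 kcal/mol, both in electronic energy in the gas phase. Set against B3LYP-D3(BJ)/def2-SVP, ωB97M-V/def2-TZVP//B3LYP-D3(BJ)/def2-SVP raises the barrier, counted from the separated molecules, by 6.9 kcal/mol, both in electronic energy in the gas phase. Set against B3LYP-D3(BJ)/def2-SVP, ωB97X-D/def2-TZVP//B3LYP-D3(BJ)/def2-SVP raises the barrier, counted from the separated molecules, by 7.9 kcal/mol, both in electronic energy in the gas phase.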